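Let us start with what is on the board: `N(C(=O)/[CH:9]=[CH:3]/c1cc(c(O)cc1)O)NC(=O)COc1c2ccccc2ccc1.[CH:2]1C[CH:7]=[CH:1][CH:6]=1>>N(NC([C@H:9]1[C@H:3](c2ccc(O)c(O)c2)[C@H:2]2C[C@@H:7]1[CH:1]=[CH:6]2)=O)C(COc1cccc2ccccc12)=O`. On the left stand two molecules. The substrate carries the double bond C9-C3. C9 bears a carbonyl group whose carbon is joined to a nitrogen of the nitrogen-nitrogen link, and C3 bears the dihydroxyphenyl ring. The cyclopentadiene is a five-membered ring with one methylene group. Its double bonds are C2-C6 and C1-C7, C6-C1 joins them, and the methylene group sits between C2 and C7. On the right, C3-C2 and C9-C7 are new bonds. C9-C3, C2-C6 and C1-C7 each drop to a single bond, and C6-C1 turns into a double bond.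

The reaction is a Diels-Alder reaction.

We begin with a blind forecast. The forecaster had the structures, the bonds that change, the method and the questions, but no number. The forecaster judged the diene very reactive since the ring should hold it in the needed shape. The forecaster reasoned that the carbonyl on C9 would be only a moderate acceptor since the attached nitrogen should donate into it. It thought the dihydroxyphenyl group on C3 would lose part of its conjugation with the double bond at the saddle point. The forecaster argued that contact between the diene and the large substrate should pull the electronic barrier down somewhat in the gas phase.

For the two new bonds, the forecaster reasoned that the carbonyl alone would make C3 the electrophilic end. It thought the aryl group on C3 would counteract this by stabilising charge or radical character there. The forecaster concluded that C3-C2 should remain slightly shorter than C9-C7.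

Now we turn to the calculation. The origin of both geometries and energies is OrbMol v2, which is a neural network potential. The potential approximates ωB97M-V with def2-TZVPD. A small network taught on similar steps at the potential's target DFT level corrected both geometries and energies. Counting starts at the separate molecules, with gas-phase electronic energy.

How high does the barrier lie? The computation gives a barrier that comes to 13.9 kcal/mol. The blind guess of 15.0 kcal/mol for the barrier came out 1.1 kcal/mol too high. For the step as a whole we write down an energy of reaction of -26.2 kcal/mol between the separate, relaxed molecules of both sides. The path was followed from one initial conformer.

Next we look at the transition state itself. GFN2-xTB provided charges and Wiberg bond orders. The two new contacts show a C3-C2 bond order of 0.35 in the transition state and a C9-C7 bond order of 0.30. The double bond of the substrate shows a C9-C3 bond order of 1.41. Around the ring of the cyclopentadiene we find a C2-C6 bond order of 1.44, a C6-C1 bond order of 1.41 and a C1-C7 bond order of 1.47. Between the two molecules, the substrate has taken up electron density at the transition state, and the cyclopentadiene has given up electron density at the saddle point.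

That leaves the distances. The product has a C3-C2 length of 1.57 Å at the end of the path and C9-C7 at 1.57 Å at the path's product end. On the saddle point we measure off C3-C2 at 2.14 Å at the saddle point. The guess of 2.20 Å for C3-C2 turned out 0.06 Å too long. For the other new bond we have C9-C7 at 2.25 Å at the saddle. The forecast of 2.27 Å for C9-C7 lay 0.02 Å too long. The carbonyl group on the alkene lies away from the diene (exo), and the other approach is not told here.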